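`O=[S:9]1(=O)[CH2:2][CH:4]=[C:1](F)[C@H:6]1c1ccccc1>>O=[S:9]=O.F/[C:1]([CH:4]=[CH2:2])=[CH:6]/c1ccccc1`

`O=[S:9]1(=O)[CH2:2][CH:4]=[C:1](Cl)[C@H:6]1c1ccccc1>>O=[S:9]=O.Cl/[C:1]([CH:4]=[CH2:2])=[CH:6]/c1ccccc1`

Read from left to right, both reactions drawn here are of one class: each is a cheletropic loss of sulfur dioxide from a 3-sulfolene to a diene.

The fluoro member and the chloro member share everything but one atom: the same ring, the same phenyl group, the same two bonds to cut. Each starting material is a five-membered ring of one sulfur atom and four carbons, and the sulfur carries two oxygens. Going round the ring from S9, we meet the methylene carbon C2, then C4, then C1, then C6, which bears the phenyl group and is bonded to S9. C4 and C1 share the ring's double bond. In both members C2-S9 and C6-S9 break, and the drawing has no new bond between separate atoms. Within the carbon chain, C2-C4 rises to a double bond, C1-C6 rises to a double bond, and C4-C1 drops to a single bond. The one group that changes stands on C1: fluorine in the fluoro member, chlorine in the chloro member. C1 has no bond to sulfur. It sits next to C6, one of the two carbons whose bond to S9 breaks. The products are sulfur dioxide and an open-chain diene, with C2 as its methylene end, the halogen on C1 and the phenyl group on C6.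

Electronic energy and the gas phase apply to every barrier here; both members' barriers are counted from the reactant at its lowest located minimum; both levels use one set of geometries, optimised at B3LYP-D3(BJ)/def2-SVP; gaps of 1.0 kcal/mol or less are left uncalled.

At M06-2X/def2-TZVP, the fluoro member has a barrier of 30.9 kcal/mol and the chloro member one of 32.1 kcal/mol; the fluoro member's is the lower by 1.2 kcal/mol.

At ωB97M-V/def2-TZVP one finds a barrier of 33.6 kcal/mol for the fluoro member and of 34.7 kcal/mol for the chloro member: the fluoro member has the lower barrier, by 1.1 kcal/mol.

The fluoro member's barrier moves by +2.7 kcal/mol from M06-2X/def2-TZVP to ωB97M-V/def2-TZVP, the chloro member's by +2.6 kcal/mol; with its sign, as the chloro member's barrier less the fluoro member's, the gap reads +1.2 kcal/mol and then +1.1 kcal/mol: a move of 0.1 kcal/mol.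

For the 397 pairs counted in this class, which 293 reactions make up, a barrier's move has a median size of 2.1 kcal/mol, a gap's move one of 0.2 kcal/mol, and eight of ten gaps move by no more than 0.4 kcal/mol; where the gap is called at M06-2X/def2-TZVP, in 240 pairs, the order holds at ωB97M-V/def2-TZVP in 227, turns in none and is too close to call in 13; this pair is among those counted.

Where a further pair of the class comes in, take the gap at M06-2X/def2-TZVP as the estimate of the gap at ωB97M-V/def2-TZVP, usually to within 0.4 kcal/mol; a single barrier is another matter: its median move, 2.1 kcal/mol, is at least twice the gap's, 0.2 kcal/mol; these numbers are on the change of level alone, not on how true either level is.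

This pair's own move of the gap, 0.1 kcal/mol, lies within the 0.4 kcal/mol that covers eight cases of ten; the order of the two holds, with the fluoro member the lower at M06-2X/def2-TZVP as at ωB97M-V/def2-TZVP.

How often such an estimate holds was counted on some computed cases of the class; for further cases it may hold less often.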